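`C[S@+:1]([CH2-:7])[CH2:8][CH2:4]c1cccc(Cl)c1`

Take the sulfonium centre S1 in the reaction as drawn, `C[S@+:1]([CH2-:7])[CH2:8][CH2:4]c1cccc(Cl)c1>>C[S:1][CH3:7].Clc1cccc([CH:4]=[CH2:8])c1`, and ask what sits on it. You find three carbon groups: a methyl group, the methylene C7 with the formal negative charge, and the methylene C8, while S1 itself bears the formal positive charge. Next to C8 lies C4, a benzylic methylene that carries H4 and the aryl ring, whose chlorine stands meta to the chain. The step drawn here, read from left to right, is an alpha',beta elimination of a free sulfonium ylide over five centres, the ylide carbon taking the beta hydrogen, giving an alkene and a sulfide. What stands on the left? One molecule, `[CH2-:7][S@@+:1](C)[CH2:8][CH2:4]c1cccc(Cl)c1`, neutral as a whole, with its two opposite formal charges on the neighbouring atoms S1 and C7. What stands on the right? Two uncharged molecules: dimethyl sulfide, `C[S:1][CH3:7]`, and a styrene with its chlorine meta to the vinyl group, `[CH2:8]=[CH:4]c1cccc(Cl)c1`. Which bond is new? H4-C7 forms, and the methylene C7 becomes a methyl group of the sulfide. Which bonds are gone? H4-C4 breaks as H4 passes from C4 to C7, and C8-S1 breaks as well. C4-C8 rises to a double bond, the vinyl group of the styrene, with C8 as its terminal methylene.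

The geometries come from B3LYP-D3(BJ)/def2-SVP and stay the same at both levels; by reaction energy is meant the difference between the separate, relaxed molecules of the two sides; electronic energies in the gas phase are used throughout. The reaction energy of this step is -39.9 kcal/mol at B3LYP/def2-SVP, -32.6 kcal/mol at B3LYP-D3(BJ)/def2-SVP: the reaction energy shifts by +7.3 kcal/mol. Among the 50 steps counted for this class, the same change of level shifts the reaction energy by +7.3 kcal/mol in the median, by +5.0 kcal/mol to +9.6 kcal/mol in eight of ten; this step, one of those counted, lies inside that span. On a further step of the class, the class's rule gives that step's reaction energy at B3LYP-D3(BJ)/def2-SVP as the one at B3LYP/def2-SVP plus 7.3 kcal/mol, usually to within 2.3 kcal/mol (how far that span reaches from its median); such a margin covers the move from one level to the other and says nothing of the error left at the second. On this step -39.9 kcal/mol plus 7.3 kcal/mol gives -32.6 kcal/mol, which is the value computed at B3LYP-D3(BJ)/def2-SVP to the tenth.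

How often such an estimate holds was counted on some computed cases of the class; for further cases it may hold less often.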